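`Br[C:3]([CH:5]=[CH2:8])=[CH2:2].COC(=O)[CH:4]=[CH2:6]`

Two new single bonds have to be made, C8-C6 and C2-C4; no bond is broken outright. The diene `[CH2:8]=[CH:5][C:3](=[CH2:2])Br` carries bromine on C3, an inner carbon, and its carbon chain runs C2, C3, C5, C8, with both ends as methylene groups. The partner `[CH2:6]=[CH:4]C(=O)OC` holds the ester group on C4, while C6 is its free methylene end. With labels on the reacting atoms the step is written `Br[C:3]([CH:5]=[CH2:8])=[CH2:2].COC(=O)[CH:4]=[CH2:6]>>COC(=O)[C@@H:4]1[CH2:2][C:3](Br)=[CH:5][CH2:8][CH2:6]1`. In the drawn structures C8-C5 drops to a single bond, C3-C2 drops to a single bond and C6-C4 drops to a single bond, while C5-C3 rises to a double bond. The product `COC(=O)[C@H:4]1[CH2:6][CH2:8][CH:5]=[C:3](Br)[CH2:2]1` is a cyclohexene in which the bromine stays on the ring's double bond and the ester group stands on the new stereocentre C4, next to C2.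

At the saddle point the reacting atoms form a ring of six atoms, the diene is s-cis and the approach is endo. The saddle point and the minima on both sides were optimised at B3LYP-D3(BJ)/def2-SVP in the gas phase; every other level named below is a single point on those structures.

How high is the barrier of this step, and by how much does the number differ when another level is applied to the same structures? For what comes next, energies are given in electronic energy at B3LYP-D3(BJ)/def2-SVP in the gas phase, unless something else is named, and a barrier is counted from the separated molecules.

The shifts are taken before the barriers themselves. The dispersion term stands apart from the changes of level: at B3LYP-D3(BJ)/def2-SVP, in electronic energy, the D3(BJ) dispersion term lowers the barrier, counted from the separated molecules, by 10.6 kcal/mol. With the dispersion term kept and the basis set exchanged, set against B3LYP-D3(BJ)/def2-SVP, B3LYP-D3(BJ)/def2-TZVP//B3LYP-D3(BJ)/def2-SVP raises the barrier, counted from the separated molecules, by 4.2 kcal/mol, both in electronic energy in the gas phase. For the next level in the series, set against B3LYP-D3(BJ)/def2-SVP, M06-2X/6-31G(d)//B3LYP-D3(BJ)/def2-SVP raises the barrier, counted from the separated molecules, by 2.6 kcal/mol, both in electronic energy in the gas phase. For the remaining level, set against B3LYP-D3(BJ)/def2-SVP, ωB97X-D/def2-TZVP//B3LYP-D3(BJ)/def2-SVP raises the barrier, counted from the separated molecules, by 8.1 kcal/mol, both in electronic energy in the gas phase.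

What does each level give for the reaction energy of the ring closure? At the geometry's own level the calculation finds a reaction energy of -48.4 kcal/mol in electronic energy between the separate, relaxed molecules of the two sides at B3LYP-D3(BJ)/def2-SVP in the gas phase. With the dispersion term left out, the result is a reaction energy of -40.6 kcal/mol in electronic energy between the separate, relaxed molecules of the two sides at B3LYP/def2-SVP//B3LYP-D3(BJ)/def2-SVP in the gas phase. The other three single points yield a reaction energy of -40.0 kcal/mol in electronic energy between the separate, relaxed molecules of the two sides at B3LYP-D3(BJ)/def2-TZVP//B3LYP-D3(BJ)/def2-SVP in the gas phase, a reaction energy of -53.6 kcal/mol in electronic energy between the separate, relaxed molecules of the two sides at M06-2X/6-31G(d)//B3LYP-D3(BJ)/def2-SVP in the gas phase and a reaction energy of -48.1 kcal/mol in electronic energy between the separate, relaxed molecules of the two sides at ωB97X-D/def2-TZVP//B3LYP-D3(BJ)/def2-SVP in the gas phase.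

The barriers themselves close the account of this one saddle point: keeping the structures of the saddle point and of the minima on both sides as B3LYP-D3(BJ)/def2-SVP gave them, the barrier in electronic energy above the separated molecules in the gas phase is 9.6 kcal/mol at B3LYP-D3(BJ)/def2-SVP, 20.3 kcal/mol at B3LYP/def2-SVP, 13.9 kcal/mol at B3LYP-D3(BJ)/def2-TZVP, 12.3 kcal/mol at M06-2X/6-31G(d) and 17.7 kcal/mol at ωB97X-D/def2-TZVP.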